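Which bonds have to be made and broken in `[H]/[N:7]=[C:1](\C)[C:2](N)=[C:5](C)C>>C[C:5]1(C)[NH:7][C:1](C)=[C:2]1N`? One bond has to be made, C5-N7, and no bond breaks outright. Three other bonds of this step change their order: C1-N7, C2-C5 and C2-C1. Steps of two public data sets, computed anew, with the same pattern of forming, breaking and order-changing bonds between the same elements make up its class.

What is the reactant? It is a neutral open chain with the four reacting atoms in the sequence N7, C1, C2, C5. N7 is double-bonded to C1, and C2 is double-bonded to C5. A single bond joins C1 to C2, linking the two double bonds, and the molecule holds no ring.

What sits at these four atoms? N7 carries one hydrogen, and this hydrogen is all it bears beyond the chain. C1 carries a methyl group. C2 carries an amino group. C5, at the far end of the chain from N7, carries two methyl groups.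

What happens to the bonds? The two ends of the chain join: C5-N7 forms. C1-N7 drops to a single bond, and so does C2-C5. C2-C1 rises to a double bond. The hydrogen on N7 and the groups on the three carbon atoms stay where they are drawn. At the saddle point the reacting atoms form a ring of four atoms.

What is new in the product? The product `C[C:1]1=[C:2](N)[C:5](C)(C)[NH:7]1` contains a four-membered ring, absent from the open chain, and its one double bond lies within that ring. C5 now bears four single bonds, and N7 bears three.

On geometries from B3LYP-D3(BJ)/def2-SVP throughout: electronic energies in the gas phase, with barriers from the minimum at the reactant end of the path. Between M06-2X/def2-TZVP and ωB97M-V/def2-TZVP this step's barrier moves by -1.9 kcal/mol: from 47.4 kcal/mol to 45.5 kcal/mol. The class's own record, 261 steps computed alike: a median move of -1.6 kcal/mol, eight of ten from -2.2 kcal/mol to -1.2 kcal/mol: this step lies inside that span. For a next step of this class computed alike: add the class's median to the barrier at M06-2X/def2-TZVP and allow for 0.6 kcal/mol: in eight of ten or more of these steps the sum lay that near the barrier at ωB97M-V/def2-TZVP. For this step the sum is 45.8 kcal/mol and the barrier at ωB97M-V/def2-TZVP 45.5 kcal/mol: 0.3 kcal/mol apart, within the allowance; taken as it is, the barrier at M06-2X/def2-TZVP misses that at ωB97M-V/def2-TZVP by 1.9 kcal/mol; this step is itself among the 261 steps counted.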